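Follow the step below from its reactant end to its product end, and state where its transition state lies and how high its barrier is.

The ring of atoms in which the bonds change is drawn in this reaction: `COC[N:4]=[N+:1]=[N-:9].C[C:8](C=O)=[CH2:2]>>COC[N:4]1[N:1]=[N:9][CH2:2][C@:8]1(C)C=O`. Its five atoms are N4, N1, N9, C2 and C8. As drawn, from left to right, this step is a 1,3-dipolar cycloaddition of an azide to an alkene.

In the azide, the three nitrogen atoms form a chain: N4 carries the methoxymethyl group, N1 stands in the middle with the formal positive charge, and N9 stands at the other end with the formal negative charge. In the alkene, C8 carries a methyl group and a formyl group, and C2 is the methylene end of the double bond. Two bonds form, N4-C8 and N9-C2. C8-C2 drops to a single bond, and so does N4-N1. In the drawn product, N4 is bonded to C8, N9 is bonded to C2, and the double bond of the ring joins N1 and N9. C8 keeps its methyl and formyl groups.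

The transition state of this step is s-trans: the carbonyl group on C8 has its oxygen on the side of its bond to C8 away from the double bond C8-C2. Three things remain open: where the transition state lies, how high the barrier is, and what the step gives in energy.

Throughout, energies are given in electronic energy at B3LYP-D3(BJ)/def2-SVP in the gas phase and a barrier is counted from the complex of the two partners, unless something else is named. Charges are IAO charges and bond orders are Wiberg bond orders in the IAO basis. The path runs in one stage.

The atoms to look at are N4, C8, N9 and C2. 1% of the way along the stretch of the path in which the bonds change, the electronic energy at B3LYP-D3(BJ)/def2-SVP in the gas phase lies 9.0 kcal/mol above the complex of the two partners; N4-C8 measures 2.52 Å (bond order 0.04), N9-C2 measures 2.63 Å (0.06).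

How far along the stretch does the transition state lie? 47% of the stretch of the path in which the bonds change lies before the transition state. Is that position early or late? Early or late is judged here by the bond orders: on average the two forming bonds have come 37% of their way at the transition state (early under 40%, late over 60%), which makes it early; the place on the way, in per cent of the stretch, is a second measure.

How high is the barrier? The calculation gives a 19.1 kcal/mol barrier at B3LYP-D3(BJ)/def2-SVP in the gas phase, in electronic energy, above the complex of the two partners, and beside it a 23.9 kcal/mol barrier at ωB97M-V/def2-TZVP//B3LYP-D3(BJ)/def2-SVP in the gas phase, in electronic energy, above the complex of the two partners.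

Past the transition state, N4-C8 and N9-C2 are the bonds to look at. 99% of the way along the stretch of the path in which the bonds change, the electronic energy at B3LYP-D3(BJ)/def2-SVP in the gas phase lies 7.4 kcal/mol below the complex of the two partners; N4-C8 measures 1.61 Å (bond order 0.85), N9-C2 measures 1.50 Å (0.98).

The path goes on beyond the point at 99% of that stretch: the energy there is still 6.7 kcal/mol above the minimum at the product end of the path. The step has a -14.1 kcal/mol reaction energy at B3LYP-D3(BJ)/def2-SVP in the gas phase, in electronic energy, between the minima at the two ends of the path.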